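`[O:3]=[CH2:9].[H]/N=[C:1](/C)[OH:7]`

Two bonds have to be made here, C9-O7 and C1-O3, and one has to be given up: C1-O7 breaks. The starting materials are formaldehyde, `[O:3]=[CH2:9]`, and the imidic acid `[H]/N=[C:1](/C)[OH:7]`. In the product `[H]/N=[C:1](/C)[O:3][CH2:9][OH:7]` the aldehyde's two heavy atoms stand between C1 and the hydroxyl oxygen. O3 is now attached to C1, and O7, still carrying its hydrogen, is attached to C9. The C9-O3 bond, drawn double in the aldehyde, drops to a single bond in the product. The hydroxyl group as a whole changes its place from C1 to C9.

At the saddle point the reacting atoms C1, O3, C9 and O7 form a ring of four atoms. The saddle point and the minima on both sides of it were optimised at B3LYP-D3(BJ)/def2-SVP in the gas phase. Every other level named below is a single point on those same structures.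

For a chemist who reads a barrier in a paper, two questions are open. How high is this barrier at the level that found the geometries? What does each of the other levels make of it?

A word on bookkeeping comes before any number: energies are given in electronic energy at B3LYP-D3(BJ)/def2-SVP in the gas phase, unless something else is named, and a barrier is counted from the separated molecules. For the insertion the calculation finds a 45.4 kcal/mol barrier in electronic energy above the separated molecules at B3LYP-D3(BJ)/def2-SVP in the gas phase. With the same structures, the next level in line returns a 49.2 kcal/mol barrier in electronic energy above the separated molecules at B3LYP/def2-SVP//B3LYP-D3(BJ)/def2-SVP in the gas phase. The third level in the set yields a 50.2 kcal/mol barrier in electronic energy above the separated molecules at M06-2X/def2-TZVP//B3LYP-D3(BJ)/def2-SVP in the gas phase.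

Now the shifts against the geometry's own level, in the same order. In electronic energy in the gas phase, the change from B3LYP-D3(BJ)/def2-SVP to B3LYP/def2-SVP//B3LYP-D3(BJ)/def2-SVP raises the barrier, counted from the separated molecules, by 3.8 kcal/mol. In electronic energy in the gas phase, the change from B3LYP-D3(BJ)/def2-SVP to M06-2X/def2-TZVP//B3LYP-D3(BJ)/def2-SVP raises the barrier, counted from the separated molecules, by 4.8 kcal/mol.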